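One bond has to break in `C[C:6]1(C)[CH:4]=[C:3](c2ccc(F)cc2)[CH:7]=[CH:2][S:9]1>>C[C:6](C)=[CH:4]/[C:3](c1ccc(F)cc1)=[CH:7]\[CH:2]=[S:9]`: S9-C6, which joins sulfur to the saturated ring carbon. No new bond forms between atoms that stand apart in the reactant. The reactant is a six-membered ring with one sulfur atom in it. C6 carries the two methyl groups and the fluorophenyl group stands on C3; both stay where they are on the drawn product. Read along the chain of the product, the atoms run S9, C2, C7, C3, C4, C6, with S9 at one end and C6, still bearing its methyl groups, at the other. The drawing also moves the double bonds. C6-C4 rises to a double bond, C3-C7 rises to a double bond and S9-C2 rises to a double bond, whereas C4-C3 drops to a single bond and C7-C2 drops to a single bond.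

The step drawn here, read from left to right, is a six-electron ring opening of a 2H-thiopyran, in which the bond from sulfur to the saturated ring carbon breaks, to an open-chain thiocarbonyl compound with a cis middle double bond.

The atoms to keep in view along the path are S9 and C6, the two ends of the bond that goes. Unless something else is named, an energy here is an electronic energy at B3LYP-D3(BJ)/def2-SVP in the gas phase, and a barrier is counted from the minimum at the reactant end of the path. The bond orders are of Wiberg's kind, in the IAO basis and the charges are IAO charges. The stretch of the path in which the bonds change has its own scale in per cent, and each place named below stands on that scale. Near the start of that stretch, take S9-C6: 5% of the way along the stretch of the path in which the bonds change the electronic energy at B3LYP-D3(BJ)/def2-SVP in the gas phase lies 5.9 kcal/mol above the minimum at the reactant end of the path; S9-C6 measures 2.03 Å (bond order 0.87).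

How far along that scale does S9-C6 reach the middle of its change? S9-C6 is half changed at 48% of the stretch of the path in which the bonds change. The path has a single stage.

Where does the transition state lie? The transition state comes at 65% of the stretch of the path in which the bonds change. How far has the bond change come at that saddle point? Judged by how far the bond change has come at the transition state, 72% (under 40% early, over 60% late), the transition state is late; the per cent of the stretch says where it lies on the way, which is another measure.

How high does the path climb to reach it? The calculation finds a barrier in electronic energy above the minimum at the reactant end of the path at B3LYP-D3(BJ)/def2-SVP in the gas phase that comes to 21.0 kcal/mol. Beside it stands a barrier in electronic energy above the minimum at the reactant end of the path at ωB97M-V/def2-TZVP//B3LYP-D3(BJ)/def2-SVP in the gas phase that comes to 29.5 kcal/mol.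

The bond to look at here is S9-C6. 75% of the way along the stretch of the path in which the bonds change the electronic energy at B3LYP-D3(BJ)/def2-SVP in the gas phase lies 20.7 kcal/mol above the minimum at the reactant end of the path; S9-C6 measures 2.72 Å (bond order 0.19). At 75% of that stretch the path is not yet at its end: the energy there lies 4.4 kcal/mol above the minimum at the product end of the path. The calculation arrives at a reaction energy in electronic energy between the minima at the two ends of the path at B3LYP-D3(BJ)/def2-SVP in the gas phase that comes to 16.3 kcal/mol.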